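Study notes, for my own later use, on the step `C/[CH:1]=[CH:3]/[CH:5]=[CH2:2].O=C[C:9](F)=[CH2:7]>>C[C@H:1]1[CH:3]=[CH:5][CH2:2][C@:9](F)(C=O)[CH2:7]1`.

The forecaster thought that the aldehyde group and the fluorine on C9 would make the double bond between C9 and C7 electron-poor, and that the methyl group on C1 would make the chain carrying it mildly electron-rich. It reasoned that the polarity of the pairing would be the normal one.

As drawn, from left to right, this step is a Diels-Alder reaction.

Partner A is `[CH2:2]=[CH:5]/[CH:3]=[CH:1]/C`, which bears C1, C2, C3 and C5, and partner B is `[CH2:7]=[C:9](F)C=O`, which bears C7 and C9.

Reading the drawing carefully: C1 bears the methyl group, C3 and C5 are the inner carbons of the four-carbon chain, and C2 is its methylene end. On the other molecule, C9 bears the fluorine and the formyl group, and C7 is a methylene end. Two bonds form, C1-C7 and C2-C9, and the product ring has six carbons. C5-C3 rises to a double bond, while C2-C5, C3-C1 and C9-C7 each drop to a single bond.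

Back to the forecaster, who had only these structures to go on. The forecaster reasoned that this pairing of ends would be the less favourable one, with the bare end C2 meeting the substituted C9. It expected a poorer orbital match than in the alternative pairing. The forecaster concluded that the barrier would be somewhat raised by this, and it guessed a figure on those grounds.

For the lengths, the forecaster expected the bond to C7 to be the shorter partial bond because C7 would carry the largest coefficient of the low-lying empty orbital and would have no substituent. It expected the bond to C9 to be the longer one because C9 would carry the fluorine and the aldehyde group. The methyl group on C1 should add a little to the length of C1-C7, but the forecaster judged that this would leave the order of the two bonds alone.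

That leaves the position of the transition state. Both partial bonds should still be longer than the final single bonds, and the four-carbon unit should be only partly rehybridised, so the forecaster judged the transition state to be central.

Time for the numbers. Energies are given in electronic energy at ωB97M-V/def2-TZVP//B3LYP-D3(BJ)/def2-SVP in the gas phase and a barrier is counted from the separated molecules, unless something else is named.

Orbitals come ahead of any barrier. Partner A has the HOMO of partner A at -6.2 eV at B3LYP-D3(BJ)/def2-SVP and the LUMO of partner A at -0.8 eV at B3LYP-D3(BJ)/def2-SVP. Partner B has the HOMO of partner B at -7.7 eV at B3LYP-D3(BJ)/def2-SVP and the LUMO of partner B at -2.3 eV at B3LYP-D3(BJ)/def2-SVP. Matched across the two molecules, the gap from the HOMO of partner B to the LUMO of partner A at B3LYP-D3(BJ)/def2-SVP, 6.9 eV, is larger than the gap from the HOMO of partner A to the LUMO of partner B at B3LYP-D3(BJ)/def2-SVP, 3.9 eV.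

Next, the cost of reshaping the two molecules and the attraction that comes back. The 19.4 kcal/mol of electronic energy to distort partner A, the 10.0 kcal/mol of electronic energy to distort partner B and the electronic interaction energy of -18.5 kcal/mol between them add up to the barrier of 10.9 kcal/mol in electronic energy above the separated molecules at B3LYP-D3(BJ)/def2-SVP in the gas phase.

Now the height of the climb: the barrier in electronic energy above the separated molecules in the gas phase, always with the saddle point and the minima on both sides as optimised at B3LYP-D3(BJ)/def2-SVP, comes to 10.9 kcal/mol at B3LYP-D3(BJ)/def2-SVP, 10.5 kcal/mol at B3LYP-D3(BJ)/6-31G(d), 13.5 kcal/mol at M06-2X/6-31G(d), 9.0 kcal/mol at PBE0-D3(BJ)/def2-SVP and 17.5 kcal/mol at ωB97M-V/def2-TZVP. The blind forecast of 19.5 kcal/mol for the barrier in electronic energy above the separated molecules at ωB97M-V/def2-TZVP//B3LYP-D3(BJ)/def2-SVP in the gas phase turned out 2.0 kcal/mol too high, which counts as a hit.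

The saddle point itself has a single imaginary frequency of 439i cm-1. On to its geometry, one forming bond at a time. The optimised structure has a C2-C9 distance of 2.46 Å at the transition state. The forecast of 2.50 Å for C2-C9 turned out 0.04 Å too long, which counts as a hit. For the other forming bond it has a C1-C7 distance of 2.08 Å. The forecast of 2.20 Å for C1-C7 turned out 0.12 Å too long, which counts as a hit.

Turning to the motion at the saddle point, C2-C9 makes up 37% of the stretching of the two forming bonds in the imaginary mode, and C1-C7 makes up 63% of the stretching of the two forming bonds in the imaginary mode.

The closed ring has a C2-C9 distance of 1.54 Å at the product end of the path and a C1-C7 distance of 1.55 Å. For the whole step, the calculation has a reaction energy of -47.0 kcal/mol in electronic energy between the separate, relaxed molecules of the two sides at ωB97M-V/def2-TZVP//B3LYP-D3(BJ)/def2-SVP in the gas phase.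

What remains is the electrons and how far the bonds have come. By bond order is meant the Wiberg bond order in the IAO basis, by charge the IAO charge, at B3LYP-D3(BJ)/def2-SVP.

Charge moves between the molecules: partner A has given up 0.13 e of charge at the transition state, and partner B has taken up 0.13 e of charge at the transition state. For one methylene end the calculation has a charge of -0.29 e on C2 at the reactant end of the path, then a charge of -0.26 e on C2 at the transition state.

In the four-carbon chain the saddle point has C5-C3 with a bond order of 1.38, C2-C5 with a bond order of 1.55 and C3-C1 with a bond order of 1.41. The old double bond of partner B stands as C9-C7 with a bond order of 1.41.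

How far along are the new bonds? The saddle point has C2-C9 with a bond order of 0.23 and C1-C7 with a bond order of 0.45. C2-C9 has made 24% of its change in bond order, and C1-C7 has made 45% of its change in bond order. The two forming bonds have made 34% of their change in bond order on average. The blind forecast that the transition state would be central does not hold: this is an early transition state.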